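Let us start at the reactant end of the path, with every bond still as drawn. On the board we have `COC[C@@H:4]([C:3](C)=[O:7])[Si:6](C)(C)C`. C4 carries four different things: a hydrogen, the methoxymethyl arm, the acetyl carbon C3, and the trimethylsilyl group through Si6. O7 is the carbonyl oxygen on C3, so silicon and oxygen are separated by two atoms, C4 and C3.

Now we draw the other end, `COC/[CH:4]=[C:3](/C)[O:7][Si:6](C)(C)C`. Silicon has left carbon and sits on oxygen. Reading the two drawings against each other, Si6-O7 forms and Si6-C4 breaks. Between them, C4-C3 rises to a double bond, and C3-O7 drops to a single bond. The methoxymethyl arm and the methyl groups on silicon are the same in both drawings.

What do we want to know? How do the two bonds to silicon stand against each other along the way? Where on the path does the transition state lie? How high is the climb?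

To talk about partial bonds we need a convention: by bond order is meant the Wiberg bond order in the IAO basis. For the energies we need one as well: the level is B3LYP-D3(BJ)/def2-SVP in the gas phase and the energies are given in electronic energy, unless something else is named; a barrier is counted from the minimum at the reactant end of the path.

We walk in from the reactant end and stop in the middle, where we look at silicon and its two partners, C4 and O7. In the calculation, at 50% of the stretch of the path in which the bonds change the electronic energy at B3LYP-D3(BJ)/def2-SVP in the gas phase is 35.2 kcal/mol above the minimum at the reactant end of the path, with Si6-O7 at 1.99 Å (bond order 0.39), Si6-C4 at 2.30 Å (0.37).

Is this stopping place also the top? On that, the transition state lies at 51% of the stretch of the path in which the bonds change. Judged by how far the bond changes have come, the transition state is central.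

Then the question of the two silicon bonds. Si6-C4 is half changed at 48% of the stretch of the path in which the bonds change, and Si6-O7 is half changed at 50% of that stretch. For the saddle point itself, at the transition state, Si6-C4 and Si6-O7 are about equally far along. As for the shape of the whole event, along the path the bonds change in one stage.

Now the height. The computed path has a barrier in electronic energy above the minimum at the reactant end of the path at B3LYP-D3(BJ)/def2-SVP in the gas phase that comes to 35.3 kcal/mol. On the same geometries, a second treatment gives a barrier in electronic energy above the minimum at the reactant end of the path at ωB97M-V/def2-TZVP//B3LYP-D3(BJ)/def2-SVP in the gas phase that comes to 31.9 kcal/mol.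

What remains is the far side. We go on to the end of the stretch and again look at silicon, at its distance to the carbon it came from and to the oxygen that now holds it. How much of the bond to C4 is left there, and where does the energy stand? The optimised path shows that at 100% of the stretch of the path in which the bonds change the electronic energy at B3LYP-D3(BJ)/def2-SVP in the gas phase is 13.2 kcal/mol above the minimum at the reactant end of the path, with Si6-O7 at 1.75 Å (bond order 0.69), Si6-C4 at 2.87 Å (0.02).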